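How high is the barrier of this step, and how far are the two breaking bonds to hydrogen stretched at its saddle point?

Let us begin with what a blind forecaster had in hand. It had the structures, the bonds that change, the level, the medium and your question. It had no number from the calculation. The reaction as drawn is `CC(C)(C)O[C@:3](Oc1ccccc1)([N@@H+:8]1CCc2ccccc2[C@@H]2c3cc(O)c(O)cc3CC[C@H]21)[O-:4].[nH:11]1cccc[c:7]1=[O:5]>>CC(C)(C)O[C@:3]([N:8]1CCc2ccccc2[C@@H]2c3c(cc(c(c3)O)O)CC[C@@H]12)([OH:4])Oc1ccccc1.c1cc[c:7]([n:11]c1)[OH:5]`.

Read the left side slowly. C3 carries four groups: a tert-butoxy oxygen, a phenoxy oxygen, O4 with a formal negative charge, and N8 with a formal positive charge and the hydrogen H8. The pyridone beside it has H11 on N11 and the carbonyl oxygen O5 on C7. On the right, O4 carries the former H11 and N8 has no hydrogen. The pyridone has become the hydroxypyridine, with the former H8 on O5 and no hydrogen on N11. Two bonds form, O4-H11 and H8-O5, and two break, N8-H8 and N11-H11. The fused rings keep their skeleton as drawn.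

The drawing shows a proton relay through 2-pyridone which converts a zwitterionic tetrahedral adduct into the neutral one.

Now take the forecaster's reasoning, one thought at a time. The forecaster reasoned that nothing would stabilise the separated charges on O4 and N8. It reasoned that O4 should be a very strong base and that N8 should be a strong acid. The forecaster argued that a carbon bearing three oxygens should strengthen that acid further. The step was expected to be strongly downhill, even after the cost of the pyridone's change of tautomer. The forecaster concluded that such a step should have a low barrier. The forecaster judged that the relay should need little distortion. It thought that zero-point loss in the stretching modes could reduce the barrier further.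

On the lengths, the forecaster reasoned that O4 would supply the strongest driving force, so N11-H11 should be clearly stretched at the transition state. It expected N8-H8 to be moderately lengthened and less stretched than N11-H11, because O5 should turn strongly basic only once N11 had lost H11.

Now we can open the calculation.

The origin of both geometries and energies is OrbMol v2 (a neural network potential). Barriers count from the reactant-side minimum, in gas-phase free energy (low modes after Grimme, 298 K, 1 atm), unless noted; in that minimum the molecules lie together as a single complex.

For this step the calculation arrives at a 4.7 kcal/mol barrier. The blind guess of 3.0 kcal/mol for the barrier lies 1.7 kcal/mol under the calculated value. The barrier is that of a single starting conformer.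

Next, look at the geometry, beginning with the two bonds that form. Of these, O4-H11 at the saddle, 1.12 Å, is shorter than H8-O5, 1.48 Å. The same two bonds appear as O4-H11 at 0.99 Å at the path's end and H8-O5 at 0.98 Å at the product end.

One definition helps here. Wiberg bond orders come from GFN2-xTB. The two forming bonds have O4-H11 with a bond order of 0.55 at the transition state and H8-O5 with a bond order of 0.20. The two breaking bonds have N8-H8 with a bond order of 0.69 and N11-H11 with a bond order of 0.31. Around the heavy atoms, the computation yields C3-O4 with a bond order of 1.11, N8-C3 with a bond order of 0.81 and O5-C7 with a bond order of 1.39.

That brings us back to your question about the breaking bonds. Take N8, the atom that gives up H8. The calculation shows N8-H8 measuring 1.04 Å at the path's reactant end and N8-H8 at 1.11 Å at the transition state. The forecast of 1.14 Å for N8-H8 is 0.03 Å longer than the calculated value.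

On the pyridone, N11 gives up H11, and the optimised structures have N11-H11 measuring 1.04 Å at the start of the path and N11-H11 at 1.41 Å at the saddle point. The forecast of 1.25 Å for N11-H11 is 0.16 Å shorter than the calculated value. The potential mimics ωB97M-V in def2-TZVPD. A shift fitted to DFT on related steps lowered the energy of the saddle point by three tenths of a kcal/mol.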